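`C[C:4](=[CH2:3])[C:8](F)=[CH2:7].CC[CH:5]=[O:6]>>CC[C@H:5]1[CH2:7][C:8](F)=[C:4](C)[CH2:3][O:6]1`

As drawn, a diene with a methyl group on one inner carbon and a fluorine on the other meets the carbonyl group of an aldehyde that carries an ethyl group. Two bonds form, C7-C5 and C3-O6, and a six-membered ring with one oxygen atom closes. No bond breaks.

In the calculation, where the path begins, the two partners lie side by side in one complex.

In e, and in the order reactant end of the path, transition state, product end, the labelled atoms bear these IAO charges, at B3LYP-D3(BJ)/def2-SVP: C7 -0.35, -0.33, -0.28; C8 0.28, 0.33, 0.26; C4 0.00, -0.06, -0.07; C3 -0.29, -0.14, -0.03; C5 0.28, 0.18, 0.10; O6 -0.38, -0.47, -0.40.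

C3 is the methylene end of the diene next to the methyl-bearing carbon, the end that becomes bonded to the carbonyl oxygen. By the computed charges, among the labelled atoms C3 has become more positive by 0.15 e on the way to the transition state, more than any other.

About half of the shift in charge on the labelled atoms is done by the transition state.

The Wiberg bond orders (IAO basis, at B3LYP-D3(BJ)/def2-SVP) of the bonds that change, again at the reactant end of the path, the transition state and the product end: C7-C5 0.00, 0.49, 0.98; C3-O6 0.01, 0.34, 0.98; C8-C4 1.04, 1.33, 1.78; C7-C8 1.85, 1.36, 1.02; C4-C3 1.87, 1.48, 1.00; C5-O6 1.92, 1.43, 0.95.

C7-C5 joins the methylene end beside the fluorine-bearing carbon to the carbonyl carbon, and C3-O6 joins the other methylene end to the carbonyl oxygen. At the endo saddle point, where the reacting atoms form a ring of six, of the bonds that form or break, C7-C5, which forms, has come furthest at the transition state, 50% of its change in bond order, and C3-O6, which forms, least, 34%.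

The synchronicity at the transition state is 0.81: it is counted only over the bonds that form or break (C7-C5 and C3-O6), not over those that only change their order, and 1 would mean that all of them have gone through the same share of their change in bond order.

Added up over the changing bonds that end at one atom, the Wiberg orders at the reactant end of the path, at the transition state and at the product end come to: C3 (C3-O6 and C4-C3): 1.88, 1.82, 1.98, at the transition state neither lowest nor highest by as much as 0.10.

For the approach of the aldehyde to the fluorinated diene the calculation gives a barrier in electronic energy above the separated molecules at ωB97M-V/def2-TZVP//B3LYP-D3(BJ)/def2-SVP in the gas phase that comes to 26.3 kcal/mol.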